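The bonds we have to make and break are all in this drawing: `c1c(C(=O)O)c(c2c(cc(c(F)c2)N2CCN(CC(N(c3[nH]c(n(c(=O)[c:1]3)CCC)=O)C[CH:2]=[CH2:6])=O)CC2)n1C1CC1)=O>>C(=O)(O)c1c(c2c(n(C3CC3)c1)cc(c(c2)F)N1CCN(CC(N2C[CH:2][CH2:6][c:1]3c2[nH]c(n(CCC)c3=O)=O)=O)CC1)=O`. C6-C1 forms. C6-C2 turns into a single bond. As drawn, no bond breaks. In kind, the step is a six-membered ring closure by an aryl radical onto an allyl group.

Now we read what surrounds the reacting atoms. C1 is a ring carbon bearing the radical, and its two ring neighbours are a carbonyl carbon and the carbon that carries the amide nitrogen. That nitrogen holds the allyl group through a methylene group, which is bonded to C2. C6 is the terminal methylene carbon of the allyl group. So C1 bonds to the terminal carbon, and in the drawn product the radical stands on C2, an atom of the new ring.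

Two questions go on the board. How close do C6 and C1 come at the saddle point? And how long is C6-C2 there, set against the double bond we draw?

For the drawn double bond, the computed structure has C6-C2 of length 1.32 Å in the path's first minimum. Between the two reacting carbons we find a C6-C1 length of 2.46 Å at the transition state, alongside C6-C2 at 1.34 Å at the saddle point. The new ring holds C6-C1 at 1.50 Å at the product end of the path, alongside C6-C2 at 1.49 Å at the product end of the path.

Then the energy. How high is the barrier to this closure, and where does the step finish? A word on the numbers: gas-phase free energy (298 K and 1 atm, Grimme's treatment of low modes) is meant, measured from the path's first minimum. Both energies and geometries are those of OrbMol v2, a neural network potential. The closure has a barrier that comes to 2.3 kcal/mol. The step comes with a -47.0 kcal/mol reaction energy between the two end minima. The path started from a single initial conformer. The potential mimics ωB97M-V/def2-TZVPD.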